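Two molecules are drawn. The first is `C[C:9](=O)[NH2:2]`, in which the carbonyl carbon C9 carries a methyl group, an oxygen and the amino nitrogen N2. The second is `C=[C:6]1N[C:5]1=C`, a ring of three atoms made of C6, C5 and a nitrogen that bears one hydrogen; C6 and C5 each carry a methylene group by a double bond outside the ring. The product is `C=[C:6](N[C:5](=C)[C:9](C)=O)[NH2:2]`.

Which bonds must change? N2-C6 forms and C9-C5 forms. C6-C5 breaks, which opens the small ring, and C9-N2 breaks, which takes the acetyl group off its nitrogen. At the transition state the reacting atoms N2, C6, C5 and C9 form a ring of four atoms.

What would one expect from the drawings alone? The forecaster mistook N2 for the only good nucleophile at hand, though an amide nitrogen is a poor nucleophile, and reasoned that it would go to C6. It expected C6-C5 to lengthen as that contact grows, so that C5 should become carbanion-like and swing toward C9. The forecaster argued that C9-C5 would be made before C9-N2 gives way, since a C9 cut loose too soon would be left as an unstabilised acyl fragment. The forecaster pictured two stages on one path: ring opening with attack of the nitrogen, then transfer of the acyl group. The forecaster thought that the saddle point would come late, with many of the bond changes done by then. For the barrier, the forecaster weighed the cost of cutting the amide bond against the gain that it expected from opening the small ring.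

Now to the calculated path. Two conventions come in here: barriers are counted from the complex of the two partners; unless something else is named they are given in electronic energy, in the gas phase, at B3LYP-D3(BJ)/def2-SVP, and the bond orders are of Wiberg's kind, in the IAO basis.

Where do the four reacting atoms stand near the start of the stretch? The contact to watch is the one between the amide nitrogen and the ring carbon: 25% into the stretch of the path in which the bonds change, the electronic energy at B3LYP-D3(BJ)/def2-SVP in the gas phase stands at 65.1 kcal/mol above the complex of the two partners; C9-C5 is 2.73 Å long (bond order 0.02), N2-C6 is 1.58 Å long (0.75), C6-C5 is 1.50 Å long (0.86), C9-N2 is 1.51 Å long (0.86).

Where does the top of the path lie? In the calculation, the transition state comes at 36% of the stretch of the path in which the bonds change. On its position, the blind forecast that the transition state would be late does not hold: judged by how far the bond changes have come, the transition state is early.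

How high is that top? The path passes over a 66.1 kcal/mol barrier in electronic energy above the complex of the two partners at B3LYP-D3(BJ)/def2-SVP in the gas phase. A second energy on the same geometry comes out as a 67.2 kcal/mol barrier in electronic energy above the complex of the two partners at ωB97M-V/def2-TZVP//B3LYP-D3(BJ)/def2-SVP in the gas phase. Regarding the height, the blind forecast of 40.0 kcal/mol for the barrier in electronic energy above the complex of the two partners at B3LYP-D3(BJ)/def2-SVP in the gas phase lies 26.1 kcal/mol under the calculated value.

Do the bonds change one by one? Along the path C9-C5 lags behind N2-C6, and along the path C6-C5 lags behind N2-C6. The amide bond is placed likewise: along the path C9-N2 lags behind N2-C6.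

What of the two bonds at C9? The blind forecast that C9-C5 would change before C9-N2 along the path gets no firm call, as the printed bond orders point both ways: they put C9-N2 ahead near the start of the stretch and C9-C5 slightly ahead on the product side.

What remains to be done on the product side? The things to look at now are the gap between the former ring carbons and the two bonds at the carbonyl carbon: 75% into the stretch of the path in which the bonds change, the electronic energy at B3LYP-D3(BJ)/def2-SVP in the gas phase stands at 20.4 kcal/mol above the complex of the two partners; C9-C5 is 1.92 Å long (bond order 0.70), N2-C6 is 1.42 Å long (1.01), C6-C5 is 2.17 Å long (0.02), C9-N2 is 1.86 Å long (0.41).

How many stages does the path have? The blind forecast that the path would run in two stages does not hold: the path runs in one stage.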